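Take the drawing and look at which groups stand on the reacting atoms and next to them: `C[C:7](/[CH:1]=[C:5](/c1cccc([N+](=O)[O-])c1)[CH:2]=[CH2:4])=[C:9]=O>>C[C:7]1=[CH:1][C:5](c2cccc([N+](=O)[O-])c2)=[CH:2][CH2:4][C:9]1=O`. The step drawn here, read from left to right, is a six-electron ring closure of a dienylketene to a cyclohexa-2,4-dienone. What stands at one end of the chain? C9, a ketene carbon, with a double bond to oxygen and a double bond to C7. Next to it, C7 carries a methyl group and is joined by a single bond to C1, a carbon with one hydrogen. And what stands at the other end? C4, a methylene end with two hydrogens, double-bonded to C2, which bears one hydrogen. Between the two arms lies C5, double-bonded to C1 and singly bonded to C2, and C5 carries a phenyl ring with a nitro group in the meta position. Which bond is new? C9-C4 forms, joining the two ends of the chain. You get a ring of six carbons in the product: C9, C7, C1, C5, C2 and C4. What happens to the bonds along the chain? C9-C7 drops to a single bond, and C9 becomes the carbonyl carbon of a ring ketone. C7-C1 rises to a double bond, C1-C5 drops to a single bond, C5-C2 rises to a double bond, and C2-C4 drops to a single bond. Every barrier here is an electronic energy at B3LYP-D3(BJ)/def2-SVP; a solvent model enters by single points alone, on the geometries optimised in the gas phase; barriers are heights above the minimum at the reactant end of the path. This step's barrier stands at 6.4 kcal/mol in the gas phase and at 6.2 kcal/mol in a conductor-like polarizable continuum model of toluene: the change of medium shifts the barrier by -0.2 kcal/mol. In the class as counted, 67 steps, this change of medium moves the barrier by -0.2 kcal/mol in the median; -0.3 kcal/mol to -0.1 kcal/mol covers eight of ten steps; this step belongs to those counted and lies within that span. For a further step that belongs to this class, take 0.2 kcal/mol off its barrier in the gas phase to estimate the one in the conductor-like model of toluene, plus or minus 0.1 kcal/mol (so far does the span reach from its median); such a margin leaves the continuum model's own error aside. For the step at hand, 6.4 kcal/mol less 0.2 kcal/mol gives 6.2 kcal/mol, the very value computed in the conductor-like model of toluene, to the tenth; without the 0.2 kcal/mol of the rule the gap is 0.2 kcal/mol.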